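`C[CH2:8]C.C[C:7](N)(N)[CH:2]=O`

Start with the ring of four reacting atoms at the saddle point, C7, H8, C8 and C2, and with the structures that supply them: `C[CH2:8]C.C[C:7](N)(N)[CH:2]=O>>C[CH:7](N)N.C[CH:8](C)[CH:2]=O`. A carbon-carbon bond forms, a carbon-hydrogen bond forms, a carbon-carbon bond breaks and a carbon-hydrogen bond breaks: this pattern the step shares with the other members of its class, steps that start from two molecules, all from a public data set, all recomputed at one level. The class takes in which changing bonds share an atom and leaves out all else in a structure; in size the members go up to 10 non-hydrogen atoms. What are the two molecules? On the left stands propane, `C[CH2:8]C`, and beside it an aldehyde, `C[C:7](N)(N)[CH:2]=O`. Which atoms of propane take part? C8 is its central carbon, and you find two methyl groups on it, along with H8 and one further hydrogen. Now turn to the aldehyde. Its carbonyl carbon C2 carries the oxygen by a double bond, one hydrogen, and a single bond to C7. And what sits on C7? You can count a methyl group and two amino groups beside C2, and C7 bears no hydrogen at all. Which bonds must change? Go round the ring once from C7: C7-H8 forms, C8-H8 breaks, C2-C8 forms and C7-C2 breaks. What is new on the right? In `C[CH:7](N)N`, C7 bears the former H8 in place of C2. In the aldehyde `C[CH:8](C)[CH:2]=O`, C8 bears C2 in place of H8, and C2 bears C8 in place of C7. B3LYP-D3(BJ)/def2-SVP for energies, geometries and harmonic frequencies alike, ideal gases at 298.15 K and 1 atm each; in this class two molecules meet at the saddle point, and barriers count from the separated molecules. To the electronic barrier are added the changes in zero-point energy and thermal enthalpy and the entropy term, which is minus the temperature times the change in entropy. The electronic barrier of this step, 71.2 kcal/mol, becomes 81.3 kcal/mol in free energy: the correction amounts to +10.1 kcal/mol. +11.4 kcal/mol is the entropy term by itself: where two molecules moved and turned freely, one unit does so at the saddle point, and the rest has become vibration. In the 85 steps counted for this class the median correction is +9.8 kcal/mol, four in five from +8.4 kcal/mol to +11.1 kcal/mol; this step's correction lies inside that range. An estimate for a further step of the class: its electronic barrier and 9.8 kcal/mol on top, give or take 1.4 kcal/mol; at least four counted steps in five bear that out. On this step the rule predicts 81.0 kcal/mol, the calculation finds 81.3 kcal/mol, 0.3 kcal/mol away, inside the margin.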